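`C[C:4](C)=[N+:2](C1CC1)[BH3-:8]>>C[CH:4](C)[N:2](C1CC1)[BH2:8]`

`CC(C)(C)[N+:2]([BH3-:8])=[C:4](C)C>>CC(C)(C)[N:2]([BH2:8])[CH:4](C)C`

One class holds both reactions shown: taken from left to right as drawn, either one is a hydride shift from boron to carbon in the Lewis adduct of a borane and an imine.

The two reactions share their reacting atoms, N2, C4, B8 and H8, in the cyclopropyl member and the tert-butyl member alike. The left-hand side of each is an adduct: N2 carries a formal positive charge and a double bond to C4, which bears two methyl groups, and B8 carries a formal negative charge and three hydrogens, H8 among them. The right-hand side of each is a neutral molecule with no formal charges, in which C4 bears the former H8 and B8 bears two hydrogens. The bond H8-C4 is a new bond there, B8-H8 is gone, and C4-N2 drops to a single bond. The one group changed is the one on N2: a cyclopropyl ring in the cyclopropyl member, a tert-butyl group in the tert-butyl member. On both sides of each reaction it stands on N2, itself one of the atoms whose bonds change.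

Either member's reaction energy is a difference between the reactant and the product, each at its lowest located minimum: right-hand side less left-hand side; the same structures, those optimised in the gas phase, are used in both media; reaction energies are ranked with their signs, the more negative being the lower, and not ranked at 1.0 kcal/mol or less apart; the level B3LYP-D3(BJ)/def2-SVP and electronic energy are common to the four reaction energies.

For the reaction energy in the gas phase the calculation returns -24.1 kcal/mol for the cyclopropyl member and -30.1 kcal/mol for the tert-butyl member: a difference of 6.0 kcal/mol, and the tert-butyl member lies lower.

Taken in a conductor-like polarizable continuum model of toluene, the reaction energy is -20.1 kcal/mol in the cyclopropyl member's case and -26.6 kcal/mol in the tert-butyl member's, so that the tert-butyl member lies 6.5 kcal/mol lower.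

The difference, the tert-butyl member's reaction energy less the cyclopropyl member's, is itself a reaction energy: that of a formal exchange, the tert-butyl member's reaction run forwards and the cyclopropyl member's run backwards.

As the medium changes, the cyclopropyl member's reaction energy shifts by +4.0 kcal/mol, the tert-butyl member's by +3.5 kcal/mol; with its sign, the difference is -6.0 kcal/mol before and -6.5 kcal/mol after the change, 0.5 kcal/mol apart.

In this class, where 115 pairs of 80 reactions are counted, this change of medium shifts a reaction energy by 3.0 kcal/mol and the difference within a pair by 0.4 kcal/mol, median sizes; in eight pairs out of ten the difference changes by at most 0.6 kcal/mol; for the 79 pairs that can be ranked in the gas phase, the ranking in the conductor-like model of toluene is the same in 72, reversed in none and too close to call in 7; that count includes this pair.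

Looking ahead to the next pair of this class, the difference in the gas phase serves as the estimate in the conductor-like model of toluene, to within 0.6 kcal/mol eight times out of ten; in 72 of the 79 ranked pairs the lower member stays the same; for a single reaction energy the median shift is 3.0 kcal/mol, two times the difference's 0.4 kcal/mol or more; agreement between the two settings is counted; the accuracy of the continuum model is a separate matter.

In this pair the difference changes by 0.5 kcal/mol, within the rule's 0.6 kcal/mol; the ranking is the same both times: the tert-butyl member lies lower in the gas phase and in the conductor-like model of toluene.

How often such an estimate holds was counted on some computed cases of the class; for further cases it may hold less often.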